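Start with the groups at the reacting atoms, and read them off the reaction as drawn: `C1CC1[C:3](C1CC1)=[S+:2][O-:1].C[C:7]#[C:6]Br>>C[C:7]1=[C:6](Br)[C:3](C2CC2)(C2CC2)[S:2][O:1]1`. As drawn, from left to right, this step is a 1,3-dipolar cycloaddition of a sulfine (a thiocarbonyl oxide) to an alkyne.

What do you see on the left? In `[O-:1][S+:2]=[C:3](C1CC1)C1CC1`, C3 carries two cyclopropyl groups, each a ring of three carbons, and a double bond to S2. S2 bears the formal positive charge and a single bond to O1, and O1 bears the formal negative charge. Look at the three atoms in a row, O1, S2 and C3: both cyclopropyl groups stand on the carbon end, and the oxygen end carries nothing beyond S2.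

And the partner? `C[C:7]#[C:6]Br` is an alkyne with two different ends: C6 bears a bromine atom, C7 bears a methyl group, and a triple bond joins them.

Which atom meets which? As drawn, C3 binds the bromine-bearing C6, and O1 binds the methyl-bearing C7. Two bonds form, then: C3-C6 and O1-C7. The C3-S2 double bond drops to a single bond, and the C6-C7 triple bond drops to a double bond. No bond breaks, and no atom leaves.

What is new in `C[C:7]1=[C:6](Br)[C:3](C2CC2)(C2CC2)[S:2][O:1]1`? A five-membered ring of O1, S2, C3, C6 and C7, with the formal charges gone. C3 now has four single bonds: to its two cyclopropyl groups, to S2 and to C6. The bromine and the methyl group stand on the ring's one carbon-carbon double bond.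

Electronic energies in the gas phase, barriers from the separated molecules; both levels on geometries from B3LYP-D3(BJ)/def2-SVP. Between B3LYP-D3(BJ)/def2-SVP and B3LYP-D3(BJ)/def2-TZVP this step's barrier moves by +7.6 kcal/mol: from 13.2 kcal/mol to 20.8 kcal/mol. Eight of ten of the 511 steps of its class computed alike show a move between +6.9 kcal/mol and +9.8 kcal/mol, with a median of +8.2 kcal/mol: this step lies inside that span. Add the class's median to a barrier at B3LYP-D3(BJ)/def2-SVP: in eight of ten or more of these steps the sum lay within 1.6 kcal/mol of the barrier at B3LYP-D3(BJ)/def2-TZVP; on a next step of the class allow for as much. Tried on this step: 21.4 kcal/mol expected, 20.8 kcal/mol found at B3LYP-D3(BJ)/def2-TZVP: off by 0.6 kcal/mol, inside the allowance.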